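On seeing the structures the forecaster thought of one thing above all: the two ends of the dipole should differ in character. Let us put those structures on the board and read them slowly: `[CH2:6]=[O+:8][O-:1].CC(C)O[CH:9]=[CH2:4]>>CC(C)O[C@@H:9]1[CH2:6][O:8][O:1][CH2:4]1`.

The step drawn here, read from left to right, is a 1,3-dipolar cycloaddition of a carbonyl oxide to an alkene.

Partner A is `[CH2:6]=[O+:8][O-:1]`, which bears O1, C6 and O8, and partner B is `[CH2:4]=[CH:9]OC(C)C`, which bears C4 and C9.

We start with what the drawing gives us. In partner A, C6 and O8 are joined by a double bond, O8 carries the formal positive charge and O1 carries the formal negative charge. In partner B, C9 and C4 are joined by a double bond, C4 is a methylene end and C9 bears the isopropoxy group. Two bonds form, C6-C9 and O1-C4. C6-O8 drops to a single bond, and C9-C4 drops to a single bond. The product is drawn as a five-membered ring. O8 and O1 stay bonded to each other, and the isopropoxy group stays on C9.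

Now we let the forecaster carry on, with the structures alone in view. The forecaster reasoned that C6 would be electrophilic and that O1 would be nucleophilic. It reasoned that the isopropoxy group would make the alkene electron-rich and would leave most of the occupied frontier density on C4. The forecaster mistakenly concluded that the strongest orbital interaction should join C4 to O1; both are nucleophilic ends, and the strongest interaction would pair C4 with the electrophilic C6, in the opposite orientation. It expected O1-C4 to be the shorter of the two forming bonds at the transition state. It expected C6-C9 to stay long since it judged both C6 and C9 to be electrophilic in character. The forecaster judged that the step should be strongly exothermic. It expected an early transition state from that release of energy and from the long C6-C9 bond. It reasoned that the isopropoxy group should add to the reactivity of the alkene. The forecaster assumed that the complex of the two partners would already hold some of the attraction. It expected the barrier to be a little higher than in the electronically matched orientation because the carbon of the dipole ends up on the carbon bearing the alkoxy group.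

We leave the structures now and take up the calculation. First the convention for energies: barriers are counted from the complex of the two partners; unless something else is named they are given in free energy (low modes after Grimme, 1 M), in the gas phase, at ωB97M-V/def2-TZVP//B3LYP-D3(BJ)/def2-SVP. For the climb of this step, the calculation arrives at a barrier in free energy (low modes after Grimme, 1 M) above the complex of the two partners at ωB97M-V/def2-TZVP//B3LYP-D3(BJ)/def2-SVP in the gas phase that comes to 8.7 kcal/mol. The blind forecast of 9.0 kcal/mol for the barrier in free energy (low modes after Grimme, 1 M) above the complex of the two partners at ωB97M-V/def2-TZVP//B3LYP-D3(BJ)/def2-SVP in the gas phase was 0.3 kcal/mol too high, which counts as a hit.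

We turn to the saddle point itself. It is the exo one, and it carries a single imaginary frequency of 326i cm-1. At the carbon end the optimised structure has C6-C9 measuring 2.30 Å at the transition state. The forecast of 2.50 Å for C6-C9 was 0.20 Å too long. At the oxygen end we find O1-C4 measuring 2.26 Å. The forecast of 2.05 Å for O1-C4 was 0.21 Å too short. For scale, the finished ring has C6-C9 measuring 1.54 Å at the product end of the path and O1-C4 measuring 1.41 Å.

Next comes the electronic side of the same structure. Bond orders are Wiberg bond orders in the IAO basis and charges are IAO charges, at B3LYP-D3(BJ)/def2-SVP. Charge moves between the partners at this point: partner B has given up 0.12 e of charge at the transition state. Across the two partners, the gap from the HOMO of partner A to the LUMO of partner B at B3LYP-D3(BJ)/def2-SVP, 7.6 eV, is larger than the gap from the HOMO of partner B to the LUMO of partner A at B3LYP-D3(BJ)/def2-SVP, 3.6 eV. The forming bonds appear as C6-C9 with a bond order of 0.28 at the transition state and O1-C4 with a bond order of 0.26. The two double bonds of the drawing appear as C6-O8 with a bond order of 1.36 and C9-C4 with a bond order of 1.57. Measured against the whole path, the two forming bonds have made 26% of their change in bond order on average. Where on the path does that put the saddle point? The blind forecast that the transition state would be early holds: the saddle point is early.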